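`CC(C)C[N:1]([CH:7]=[O:6])[Si:8](C)(C)C`

Si8-O6 has to form and Si8-N1 has to break in the reaction `CC(C)C[N:1]([CH:7]=[O:6])[Si:8](C)(C)C>>CC(C)C/[N:1]=[CH:7]/[O:6][Si:8](C)(C)C`. As drawn, from left to right, this step is a 1,3-shift of a silyl group from nitrogen to oxygen. The reactant is a formamide whose nitrogen, N1, has three single bonds: one to the methylene end of an isobutyl group, one to the formyl carbon C7 and one to the silicon atom Si8. Three methyl groups complete the silicon centre, while C7 carries one hydrogen and a double bond to O6. The product is a silyl formimidate, in which O6 has two single bonds, one to C7 and one to Si8. Its nitrogen N1 has two neighbours, the methylene end of the isobutyl group and C7. N1-C7 rises to a double bond, and C7-O6 drops to a single bond. In the product, C7 therefore bears the hydrogen, the double bond to N1 and the single bond to O6. That double bond is drawn as the E isomer, with the isobutyl group and O6 on opposite sides of it. Neither molecule has a ring, and neither has a formal charge on any atom. The energies are electronic, in the gas phase; the two levels differ in how the energy is computed, not in the structures: the geometries are those of B3LYP-D3(BJ)/def2-SVP; reaction energies are differences between the reactant and the product, each at its lowest located minimum. From B3LYP-D3(BJ)/def2-SVP to ωB97M-V/def2-TZVP this step's reaction energy goes from 4.6 kcal/mol to 2.2 kcal/mol, a shift of -2.4 kcal/mol. For this class (198 counted steps), the shift has a median of -1.7 kcal/mol, eight of ten from -2.9 kcal/mol to -1.3 kcal/mol; this step is among those counted and lies inside that span. For a further step in this class, the reaction energy at ωB97M-V/def2-TZVP is estimated as the one at B3LYP-D3(BJ)/def2-SVP less 1.7 kcal/mol, allowing 1.2 kcal/mol, that span's farthest reach from its median; it is the shift's spread that the margin measures: how near either level comes to the true value is another matter. For this step the rule yields 4.6 kcal/mol less 1.7 kcal/mol, that is 2.9 kcal/mol; at ωB97M-V/def2-TZVP the calculation gives 2.2 kcal/mol; the difference, 0.7 kcal/mol, is inside the margin.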